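`[C@@H]1(C)CC[C@H]2[C@@]3(C=O)C[C@H]4[C@]([C:9]3C(=C4)C(C)C)(C[C@H]12)C(=O)C#CC(C)(C)C.c1cc(S(=O)(=O)[CH:7]=[CH2:2])ccc1`

The radical carbon C9 of the substrate carries no hydrogen and has three carbon neighbours: the ring alkene carbon bearing the isopropyl group, the ring carbon bearing the formyl group and the ring carbon bearing the alkynyl ketone group. In the phenyl vinyl sulfone, C7 bears the phenylsulfonyl group and C2 is the methylene end of the alkene. The reaction as drawn is `[C@@H]1(C)CC[C@H]2[C@@]3(C=O)C[C@H]4[C@]([C:9]3C(=C4)C(C)C)(C[C@H]12)C(=O)C#CC(C)(C)C.c1cc(S(=O)(=O)[CH:7]=[CH2:2])ccc1>>c1cccc(c1)S(=O)(=O)[CH:7][CH2:2][C@@:9]12[C@]3([C@@H](C=C1C(C)C)C[C@@]2([C@@H]1CC[C@H]([C@H]1C3)C)C=O)C(C#CC(C)(C)C)=O`. What happens here is an addition of a carbon radical to an alkene that carries an acceptor group. One bond forms, C9-C2, and C2-C7 falls to a single bond. The product carries the radical on C7, next to sulfur.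

The forecaster reasoned that C9 was a bridgehead with almost no allylic stabilisation from the ring alkene. Such a pyramidal radical should be more reactive than an ordinary tertiary radical and should need little reorganisation. The polar match with the sulfone-bearing alkene should also help. The forecaster judged that the quaternary neighbours of C9 would add some cost. It reasoned that some attraction between the phenyl sulfone and the cage would be given up at the transition state. The forecaster concluded that the barrier would be low and that the forming bond would be long at the saddle point.

The alkene carbons of the reactant appear as C2-C7 at 1.32 Å at the reactant end. Geometry comes next: the calculation returns C9-C2 of length 2.29 Å at the saddle point, with a C2-C7 separation of 1.35 Å at the transition state. The guess of 2.35 Å for C9-C2 proved 0.06 Å too long. The two bonds then appear as C9-C2 at 1.54 Å at the product end of the path and C2-C7 at 1.48 Å at the product end.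

Behind both energies and geometries stands a neural network potential, OrbMol v2. For the energies, gas-phase electronic energy is meant, measured from the complex of both partners. The calculation puts the step at a 4.6 kcal/mol barrier. The blind guess of 5.0 kcal/mol for the barrier proved 0.4 kcal/mol too high. Beyond the barrier comes a reaction energy of -33.5 kcal/mol between the two end minima. The start is one located arrangement of the partners, in one conformer, which need not be the lowest. The potential was built to copy ωB97M-V/def2-TZVPD.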